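`COc1ccc([C@H:5]([CH:8]=[CH2:1])[S:6][C:3]#[N:9])cc1`

Look at what sits around C5 in this drawing, a carbon that carries a para-methoxyphenyl ring, one hydrogen, the sulfur of a thiocyanate group and a vinyl group: `COc1ccc([C@H:5]([CH:8]=[CH2:1])[S:6][C:3]#[N:9])cc1>>COc1ccc(/[CH:5]=[CH:8]\[CH2:1][N:9]=[C:3]=[S:6])cc1`. As drawn, from left to right, this step is a [3,3]-sigmatropic rearrangement of an allylic cyanate or thiocyanate to an isocyanate or isothiocyanate.

C5 is drawn as a stereocentre, and it is both benzylic and allylic. The vinyl group is made up of C8 and C1: C8 bears one hydrogen and is bonded to C5, while C1 is the terminal methylene end, with nothing on it but its two hydrogens. The sulfur, S6, links C5 to C3, and C3 has a triple bond to N9, a nitrogen with no other substituent. The methoxy group stands para to C5 on the aromatic ring, and no bond of the ring or of the methoxy group changes.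

The reacting atoms run as an open chain, C1, C8, C5, S6, C3, N9, and the two ends of that chain are the atoms that meet. The N9-C1 bond forms and the S6-C5 bond breaks. N9-C3 drops from a triple to a double bond, and C3-S6 rises to a double bond. C8-C1 drops to a single bond, and C5-C8 rises to a double bond. At the saddle point the reacting atoms form a ring of six atoms.

New in the product are the isothiocyanate group, bonded through N9 to C1, and the C5-C8 double bond, drawn cis, with the aromatic ring on C5 and C1 on C8 on the same side. C5 now bears no sulfur and is no stereocentre.

Gas phase, electronic energies, barriers from the reactant at its lowest located minimum; the geometries come from B3LYP-D3(BJ)/def2-SVP. Between B3LYP-D3(BJ)/def2-SVP and ωB97M-V/def2-TZVP this step's barrier moves by +10.8 kcal/mol: from 15.2 kcal/mol to 26.0 kcal/mol. Its class, 165 steps computed alike, has a median of +5.1 kcal/mol for that change, with eight of ten from +4.1 kcal/mol to +6.9 kcal/mol: this step lies over the upper end of that span. In eight of ten or more of these steps the class's median, added to the barrier at B3LYP-D3(BJ)/def2-SVP, gave the barrier at ωB97M-V/def2-TZVP to within 1.8 kcal/mol: on a next step of the class computed alike allow for that much. Tried on this step: 20.3 kcal/mol expected, 26.0 kcal/mol found at ωB97M-V/def2-TZVP: off by 5.7 kcal/mol, outside the allowance.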